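`C[Si:3](C)(C)[CH2:7][C:6](c1ccccc1Cl)=[O:8]`

Bonds to make and break here: Si3-O8 has to form and Si3-C7 has to break, in `C[Si:3](C)(C)[CH2:7][C:6](c1ccccc1Cl)=[O:8]>>C[Si:3](C)(C)[O:8][C:6](c1ccccc1Cl)=[CH2:7]`. As drawn, from left to right, this step is a 1,3-shift of a silyl group from carbon to oxygen.

Start with the reactant, a ketone. C6 is the carbonyl carbon, double-bonded to O8, and its two carbon neighbours are C7 and a benzene ring. That ring has six carbons and one chlorine, which sits on the ring carbon right next to the one attached to C6. C7 is a methylene carbon with two hydrogens, bonded to C6 and to Si3. Si3 carries three methyl groups plus C7, four carbons in all. O8 has a single neighbour, C6. The reacting atoms make a chain that runs Si3, C7, C6, O8, with Si3 and O8 at its two ends and unbonded to each other in the reactant. Note for later: the two atoms that trade places at silicon, C7 and O8, are joined through C6.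

Now the changes. The Si3-O8 bond forms and the Si3-C7 bond breaks. C7-C6 rises to a double bond, and C6-O8 drops to a single bond. New in the product: O8 now bridges Si3 and C6, and C7 is a terminal methylene bonded to C6 alone. Silicon has four bonds on each side of the arrow, three of them to the same methyl carbons. C7 carries its two hydrogens on each side as well, and the chlorine stays on its ring.

Electronic energies in the gas phase, barriers from the reactant at its lowest located minimum; both levels on geometries from B3LYP-D3(BJ)/def2-SVP. The barrier of this step: 30.0 kcal/mol at M06-2X/def2-TZVP; 29.7 kcal/mol at ωB97M-V/def2-TZVP; the move, -0.3 kcal/mol. That move has a median of -0.6 kcal/mol in its class (83 steps computed alike) and runs from -0.9 kcal/mol to -0.4 kcal/mol in eight of ten: this step lies over the upper end of that span. The barrier at M06-2X/def2-TZVP with the class's median added came within 0.3 kcal/mol of the barrier at ωB97M-V/def2-TZVP in eight of ten or more of these steps: allow for as much on a next step of the class. For this step the sum is 29.4 kcal/mol and the barrier at ωB97M-V/def2-TZVP 29.7 kcal/mol: 0.3 kcal/mol apart, within the allowance; that allowance is the span's longer side: a step can lie beyond the nearer end of the span and within the allowance; taken as it is, the barrier at M06-2X/def2-TZVP misses that at ωB97M-V/def2-TZVP by 0.3 kcal/mol; this step is itself among the 83 steps counted.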